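Let's put the step on the board: `N#Cc1cccc([C:7]#[N+:8][O-:6])c1.C[C:4]#[C:1]C>>C[c:4]1[c:7](-c2cccc(C#N)c2)[n:8][o:6][c:1]1C`. On the left, C7 carries a benzene ring with a cyano group meta to it, and C7 is bonded to N8, which is bonded to O6. In the alkyne, C4 and C1 each carry one methyl group, so the two alkyne carbons are substituted alike as drawn. On the right, C7-C4 forms and O6-C1 forms, and we have a five-membered ring with the benzene ring on C7 and the methyl groups on C4 and C1.

The step drawn here, read from left to right, is a 1,3-dipolar cycloaddition of a nitrile oxide to an alkyne.

At the saddle point the reacting atoms form a ring of five atoms. That saddle point and the minima on both sides were optimised at B3LYP-D3(BJ)/def2-SVP in the gas phase, and every further level we write up today is a single point on those geometries. So we have two questions for the board. How high is the barrier at each level? And how far does each level stand from the geometry's own?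

The setting, unless another is named: electronic energy, B3LYP-D3(BJ)/def2-SVP, the gas phase, with a barrier measured from the separated molecules.

We begin with the geometry's own level, where the calculation gives a 13.0 kcal/mol barrier at B3LYP-D3(BJ)/def2-SVP in the gas phase, in electronic energy, above the separated molecules. Next on the board goes an 18.2 kcal/mol barrier at B3LYP/6-31G(d)//B3LYP-D3(BJ)/def2-SVP in the gas phase, in electronic energy, above the separated molecules. Let's write beside it a 10.9 kcal/mol barrier at B3LYP-D3(BJ)/6-31G(d)//B3LYP-D3(BJ)/def2-SVP in the gas phase, in electronic energy, above the separated molecules. Now we change the name of the functional, and the next line carries a 13.6 kcal/mol barrier at PBE0-D3(BJ)/def2-SVP//B3LYP-D3(BJ)/def2-SVP in the gas phase, in electronic energy, above the separated molecules. Below that we note a 20.3 kcal/mol barrier at M06-2X/def2-TZVP//B3LYP-D3(BJ)/def2-SVP in the gas phase, in electronic energy, above the separated molecules. Our last line of this column holds a 19.0 kcal/mol barrier at ωB97X-D/def2-TZVP//B3LYP-D3(BJ)/def2-SVP in the gas phase, in electronic energy, above the separated molecules.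

Now the two ends of the step: how far apart are the separate molecules on the left and the product on the right? We start a new column with a -79.9 kcal/mol reaction energy at B3LYP-D3(BJ)/def2-SVP in the gas phase, in electronic energy, between the separate, relaxed molecules of the two sides. In the same order come a -76.1 kcal/mol reaction energy at B3LYP/6-31G(d)//B3LYP-D3(BJ)/def2-SVP in the gas phase, in electronic energy, between the separate, relaxed molecules of the two sides and a -83.7 kcal/mol reaction energy at B3LYP-D3(BJ)/6-31G(d)//B3LYP-D3(BJ)/def2-SVP in the gas phase, in electronic energy, between the separate, relaxed molecules of the two sides. The column goes on with a -87.4 kcal/mol reaction energy at PBE0-D3(BJ)/def2-SVP//B3LYP-D3(BJ)/def2-SVP in the gas phase, in electronic energy, between the separate, relaxed molecules of the two sides. We then add a -78.9 kcal/mol reaction energy at M06-2X/def2-TZVP//B3LYP-D3(BJ)/def2-SVP in the gas phase, in electronic energy, between the separate, relaxed molecules of the two sides. It closes with a -81.1 kcal/mol reaction energy at ωB97X-D/def2-TZVP//B3LYP-D3(BJ)/def2-SVP in the gas phase, in electronic energy, between the separate, relaxed molecules of the two sides.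

Back to the barriers, and to our second question, taking the levels in the order we wrote them down. For the first line, set against B3LYP-D3(BJ)/def2-SVP, B3LYP/6-31G(d)//B3LYP-D3(BJ)/def2-SVP raises the barrier, counted from the separated molecules, by 5.2 kcal/mol; both barriers are in electronic energy in the gas phase. On the second line, set against B3LYP-D3(BJ)/def2-SVP, B3LYP-D3(BJ)/6-31G(d)//B3LYP-D3(BJ)/def2-SVP lowers the barrier, counted from the separated molecules, by 2.1 kcal/mol; both barriers are in electronic energy in the gas phase. Turning to the third, set against B3LYP-D3(BJ)/def2-SVP, PBE0-D3(BJ)/def2-SVP//B3LYP-D3(BJ)/def2-SVP moves the barrier, counted from the separated molecules, by 0.6 kcal/mol: the two values count as about the same; both barriers are in electronic energy in the gas phase. As for the fourth, set against B3LYP-D3(BJ)/def2-SVP, M06-2X/def2-TZVP//B3LYP-D3(BJ)/def2-SVP raises the barrier, counted from the separated molecules, by 7.3 kcal/mol; both barriers are in electronic energy in the gas phase. And for the fifth, set against B3LYP-D3(BJ)/def2-SVP, ωB97X-D/def2-TZVP//B3LYP-D3(BJ)/def2-SVP raises the barrier, counted from the separated molecules, by 6.0 kcal/mol; both barriers are in electronic energy in the gas phase.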